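`C[C:6](=[O:2])[N:5](c1ccccc1)[SiH3:1]>>C/[C:6]([O:2][SiH3:1])=[N:5]\c1ccccc1`

`COC(=O)c1ccc([N:5]([SiH3:1])[C:6](C)=[O:2])cc1>>COC(=O)c1ccc(/[N:5]=[C:6](\C)[O:2][SiH3:1])cc1`

One class holds both reactions shown: taken from left to right as drawn, either one is a 1,3-shift of a silyl group from nitrogen to oxygen.

The hydrogen member and the methoxycarbonyl member share one set of reacting atoms: Si1, O2, N5 and C6. On the left-hand side of each reaction stands an amide with a silyl group on its nitrogen. There, N5 is bonded to Si1, to C6 and to a benzene ring, and C6 bears a methyl group and a double bond to O2. On the right-hand side stands an isomer of that amide, with the silyl group on oxygen. The right-hand side has the new Si1-O2 bond, which the left-hand side lacks, and the Si1-N5 bond is lost. N5-C6 rises to a double bond, and C6-O2 drops to a single bond.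

The one group that is changed stands on the benzene ring. In the hydrogen member, the ring carbon para to the carbon bonded to N5 bears a hydrogen atom. In the methoxycarbonyl member, that ring carbon bears a methoxycarbonyl group. This position is neither an atom whose bonds change nor a neighbour of one, and the group occupies it on the left-hand side and on the right-hand side alike.

Right-hand side less left-hand side, taken between the reactant and the product, each at its lowest located minimum: that is either member's reaction energy; which member has the lower, that is the more negative, reaction energy is said only for differences above 1.0 kcal/mol; only the level changes; the reaction energies stay electronic and in the gas phase; reactants and products keep the structures optimised at B3LYP-D3(BJ)/def2-SVP, at whichever level their energy is computed.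

The hydrogen member has a reaction energy of 3.0 kcal/mol at B3LYP-D3(BJ)/def2-SVP, the methoxycarbonyl member one of 1.9 kcal/mol: a difference of 1.1 kcal/mol, and the methoxycarbonyl member lies lower.

Taken at ωB97M-V/def2-TZVP, the reaction energy is 1.5 kcal/mol in the hydrogen member's case and 0.6 kcal/mol in the methoxycarbonyl member's; with a difference of 0.9 kcal/mol no lower member is named.

The difference, the methoxycarbonyl member's reaction energy less the hydrogen member's, is itself a reaction energy: that of a formal exchange, the methoxycarbonyl member's reaction run forwards and the hydrogen member's run backwards.

Putting ωB97M-V/def2-TZVP in place of B3LYP-D3(BJ)/def2-SVP shifts the hydrogen member's reaction energy by -1.5 kcal/mol and the methoxycarbonyl member's by -1.3 kcal/mol; the difference between the two changes by 0.2 kcal/mol, from -1.1 kcal/mol to -0.9 kcal/mol.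

From 171 reactions of this class 244 pairs were formed and counted: 0.4 kcal/mol is the median size of a difference's change, 1.8 kcal/mol that of a reaction energy's shift; in eight pairs out of ten the change is 0.8 kcal/mol or less; a lower member can be named at B3LYP-D3(BJ)/def2-SVP in 119 pairs: at ωB97M-V/def2-TZVP the same member is lower in 87, the other in 1, and the call is too close in 31; this pair is part of that count.

In the case of one more pair from this class, no correction is applied: the difference at B3LYP-D3(BJ)/def2-SVP is taken over at ωB97M-V/def2-TZVP, and eight times out of ten that misses by 0.8 kcal/mol or less; in 87 of the 119 ranked pairs the lower member stays the same; one reaction energy alone shifts by 1.8 kcal/mol in the median, at least double the 0.4 kcal/mol of a difference; the counts compare one setting with the other and give no verdict on either level.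

For this pair the rule is off by 0.2 kcal/mol, a miss within the 0.8 kcal/mol that covers eight pairs in ten; and a ranking is possible at B3LYP-D3(BJ)/def2-SVP (the methoxycarbonyl member lower) but not at ωB97M-V/def2-TZVP.

How often such an estimate holds was counted on some computed cases of the class; for further cases it may hold less often.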